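Let us look first at what sits on the reacting atoms in `C[C:5](=O)[O:3]/[CH:1]=[CH:7]\[CH:2]=[N:4]\C(F)F>>C[C:5](=O)[N:4](C(F)F)/[CH:2]=[CH:7]\[CH:1]=[O:3]`. O3 carries the acetyl group, whose carbonyl carbon is C5, and O3 is bound to C1. At the other end of the chain C1, C7, C2 stands N4, double-bonded to C2 and carrying the difluoromethyl group. On the right, N4 holds both the acetyl group and the difluoromethyl group, and C1 is now an aldehyde carbon. So N4-C5 forms and O3-C5 breaks. C2-C7 and C1-O3 each rise to a double bond, and N4-C2 and C7-C1 each drop to a single bond.

The step drawn here, read from left to right, is a 1,5-shift of an acyl group from oxygen to nitrogen.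

From these structures the forecaster pictured one concerted stage at C5. The forecaster reasoned that the difluoromethyl group should deactivate N4 as a nucleophile and should raise the barrier. For the overall energy the forecaster argued that enol ester to aldehyde and ester to amide should both run downhill. It expected the conjugated product to gain further, and it expected the difluoromethyl group to trim that gain.

Now we need our terms on the board: what follows is electronic energy at ωB97M-V/def2-TZVP on geometries from B3LYP-D3(BJ)/def2-SVP in the gas phase wherever nothing else is named, with each barrier counted from the reactant at its lowest located minimum. The calculation gives the climb as an 18.3 kcal/mol barrier in electronic energy above the reactant at its lowest located minimum at ωB97M-V/def2-TZVP//B3LYP-D3(BJ)/def2-SVP in the gas phase. The blind forecast of 27.0 kcal/mol for the barrier in electronic energy above the reactant at its lowest located minimum at ωB97M-V/def2-TZVP//B3LYP-D3(BJ)/def2-SVP in the gas phase was 8.7 kcal/mol too high.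

We now take the corrections one at a time. The first entry on the board is an 18.0 kcal/mol barrier in electronic energy with zero-point energy above the reactant at its lowest located minimum at ωB97M-V/def2-TZVP//B3LYP-D3(BJ)/def2-SVP in the gas phase. Next comes a 17.3 kcal/mol barrier in enthalpy above the reactant at its lowest located minimum at ωB97M-V/def2-TZVP//B3LYP-D3(BJ)/def2-SVP in the gas phase.

The free energy of activation is the difference in free energy between the saddle point and the reactant, with the thermal and entropic terms of both included.

We write down a 20.3 kcal/mol barrier in free energy (harmonic, 1 atm) above the reactant at its lowest located minimum at ωB97M-V/def2-TZVP//B3LYP-D3(BJ)/def2-SVP in the gas phase. A different treatment of the soft vibrations leaves us with a 19.5 kcal/mol barrier in free energy (low modes after Grimme, 1 atm) above the reactant at its lowest located minimum at ωB97M-V/def2-TZVP//B3LYP-D3(BJ)/def2-SVP in the gas phase. For the standard state, we note a 20.3 kcal/mol barrier in free energy (harmonic, 1 M) above the reactant at its lowest located minimum at ωB97M-V/def2-TZVP//B3LYP-D3(BJ)/def2-SVP in the gas phase and a 19.5 kcal/mol barrier in free energy (low modes after Grimme, 1 M) above the reactant at its lowest located minimum at ωB97M-V/def2-TZVP//B3LYP-D3(BJ)/def2-SVP in the gas phase.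

Now we keep the geometries and change the method. The barrier in electronic energy above the reactant at its lowest located minimum in the gas phase, always with the saddle point and the minima on both sides as optimised at B3LYP-D3(BJ)/def2-SVP, comes to 14.4 kcal/mol at B3LYP-D3(BJ)/def2-SVP, 17.4 kcal/mol at B3LYP-D3(BJ)/def2-TZVP, 13.9 kcal/mol at PBE0-D3(BJ)/def2-SVP, 17.8 kcal/mol at ωB97X-D/6-311+G(d,p) and 18.3 kcal/mol at ωB97M-V/def2-TZVP. We can also take the pairs one by one. In electronic energy in the gas phase, the change from B3LYP-D3(BJ)/def2-SVP to B3LYP-D3(BJ)/def2-TZVP//B3LYP-D3(BJ)/def2-SVP raises the barrier, counted from the reactant at its lowest located minimum, by 3.0 kcal/mol. The next pair on the board is this: in electronic energy in the gas phase, the change from B3LYP-D3(BJ)/def2-SVP to ωB97X-D/6-311+G(d,p)//B3LYP-D3(BJ)/def2-SVP raises the barrier, counted from the reactant at its lowest located minimum, by 3.4 kcal/mol. For the remaining pair, in electronic energy in the gas phase, the change from B3LYP-D3(BJ)/def2-SVP to PBE0-D3(BJ)/def2-SVP//B3LYP-D3(BJ)/def2-SVP moves the barrier, counted from the reactant at its lowest located minimum, by 0.5 kcal/mol, which counts as about the same.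

Last, we surround the molecule with a continuum. Going from the gas phase to a conductor-like polarizable continuum model of acetonitrile at B3LYP-D3(BJ)/def2-SVP, in electronic energy, moves the barrier, counted from the reactant at its lowest located minimum, by 0.3 kcal/mol, which counts as about the same, and going from the gas phase to the SMD (solvation model based on density) continuum model of acetonitrile at B3LYP-D3(BJ)/def2-SVP, in electronic energy, moves the barrier, counted from the reactant at its lowest located minimum, by 0.4 kcal/mol, which counts as about the same. We repeat this with the second solvent: going from the gas phase to a conductor-like polarizable continuum model of toluene at B3LYP-D3(BJ)/def2-SVP, in electronic energy, moves the barrier, counted from the reactant at its lowest located minimum, by 0.2 kcal/mol, which counts as about the same, and going from the gas phase to the SMD (solvation model based on density) continuum model of toluene at B3LYP-D3(BJ)/def2-SVP, in electronic energy, moves the barrier, counted from the reactant at its lowest located minimum, by 0.8 kcal/mol, which counts as about the same.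

Where does the step lead? The calculation has a reaction energy of -2.1 kcal/mol in electronic energy between the minima at the two ends of the path at ωB97M-V/def2-TZVP//B3LYP-D3(BJ)/def2-SVP in the gas phase. We also note a reaction energy of -3.3 kcal/mol in electronic energy between the minima at the two ends of the path at B3LYP-D3(BJ)/def2-SVP in the gas phase. The final entry is a reaction energy of -0.2 kcal/mol in electronic energy between the separate, relaxed molecules of the two sides at ωB97M-V/def2-TZVP//B3LYP-D3(BJ)/def2-SVP in the gas phase. The blind forecast of -12.0 kcal/mol for the reaction energy in electronic energy between the separate, relaxed molecules of the two sides at ωB97M-V/def2-TZVP//B3LYP-D3(BJ)/def2-SVP in the gas phase was 11.8 kcal/mol too low.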